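`c1coc([C:3]2=[CH:9][C@H:8]3O[C@@H:6]2[CH:7]=[CH:5]3)c1>>[CH:5]#[CH:7].c1coc(-[c:3]2[cH:6]o[cH:8][cH:9]2)c1`

`C1COC([C:3]2=[CH:9][C@H:8]3O[C@@H:6]2[CH:7]=[CH:5]3)O1>>[CH:5]#[CH:7].C1COC([c:3]2[cH:6]o[cH:8][cH:9]2)O1`

The two reactions shown share their class: either one, taken from left to right as drawn, is a retro-Diels-Alder loss of an alkyne from a 7-oxanorbornadiene to a furan.

The single change between the two structures is the group on C3: the 2-furyl member carries a furan ring there, attached through a ring carbon next to the ring oxygen, and the 1,3-dioxolan-2-yl member carries a five-membered ring with two oxygens, attached through the carbon between them. The left-hand side of each reaction is one bicyclic molecule, in which C6 and C8 are the bridgeheads, linked by the bridging oxygen and by two carbon bridges, with double bonds at C3-C9 and C5-C7. The right-hand side holds two molecules: the alkyne, made up of C5 and C7, and a furan whose ring contains C3, C6, C8, C9 and the former bridging oxygen. The bonds C6-C7 and C8-C5 are gone on the right-hand side, and no new bond joins atoms that were unbonded on the left. As drawn, C6-C3 and C9-C8 each rise to a double bond, C3-C9 drops to a single bond, and C5-C7 is a triple bond on the right. The changed group sits on C3 on both sides. C3 is an end of both C3-C9 and C6-C3, and it stands next to C6, an end of the broken C6-C7; C9 lies between C3 and C8.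

Gas phase and electronic energy are common to the four reaction energies; the four numbers rest on the structures optimised at B3LYP-D3(BJ)/def2-SVP; for both members the reaction energy is taken between the separate, relaxed molecules of the two sides, right-hand side less left-hand side; lower means further towards the negative; at 1.0 kcal/mol or less apart, two reaction energies are too close to call. The reaction energies at B3LYP/def2-SVP are 10.6 kcal/mol (the 2-furyl member) and 8.5 kcal/mol (the 1,3-dioxolan-2-yl member): the 1,3-dioxolan-2-yl member is lower in reaction energy by 2.1 kcal/mol. At B3LYP-D3(BJ)/def2-SVP the reaction energy of the 2-furyl member is 16.0 kcal/mol and that of the 1,3-dioxolan-2-yl member 14.6 kcal/mol; the two differ by 1.4 kcal/mol, with the 1,3-dioxolan-2-yl member the lower. The difference, the 1,3-dioxolan-2-yl member's reaction energy less the 2-furyl member's, is itself a reaction energy: that of a formal exchange, the 1,3-dioxolan-2-yl member's reaction run forwards and the 2-furyl member's run backwards. As the level changes, the 2-furyl member's reaction energy shifts by +5.4 kcal/mol, the 1,3-dioxolan-2-yl member's by +6.1 kcal/mol; the difference between the two changes by 0.7 kcal/mol, from -2.1 kcal/mol to -1.4 kcal/mol. The count for this class covers 202 pairs built from 157 reactions: by size, reaction energies shift by 7.0 kcal/mol in the median and differences change by 0.3 kcal/mol; eight in ten differences change by no more than 0.9 kcal/mol; 103 pairs can be ranked at B3LYP/def2-SVP, and at B3LYP-D3(BJ)/def2-SVP the ranking is unchanged in 98, reversed in none and lost, as too close, in 5; that count includes this pair. If a further pair from the class is to be judged, the difference at B3LYP-D3(BJ)/def2-SVP can be put equal to the one at B3LYP/def2-SVP, a rule that is off by 0.9 kcal/mol or less eight times out of ten; the lower member stays the lower in 98 of 103 pairs that can be ranked; single reaction energies are shifted at least twice as much, 7.0 kcal/mol against 0.3 kcal/mol in the median; agreement between the two settings is counted; the accuracy of either level is a separate matter. In this pair the difference changes by 0.7 kcal/mol, within the rule's 0.9 kcal/mol; and the 1,3-dioxolan-2-yl member keeps the lower reaction energy from B3LYP/def2-SVP to B3LYP-D3(BJ)/def2-SVP.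

How often such an estimate holds was counted on some computed cases of the class; for further cases it may hold less often.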